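Which groups sit at the reacting atoms of `COC(=O)[N-:4][N+:1](C)=[CH2:5].N#CC[CH:7]=[CH2:9]>>COC(=O)[N:4]1[N:1](C)[CH2:5][CH2:9][C@@H:7]1CC#N`?

As drawn, from left to right, this step is a 1,3-dipolar cycloaddition of an azomethine imine to an alkene.

What does the dipole `COC(=O)[N-:4][N+:1](C)=[CH2:5]` carry? N4 bears the formal negative charge and the ester group, a methoxycarbonyl unit. Its neighbour N1 bears the formal positive charge and a methyl group, and N1 is double-bonded to C5, a methylene end.

What does the alkene `N#CC[CH:7]=[CH2:9]` carry? C7 bears one hydrogen and the cyanomethyl group, and C9 is the methylene end of the double bond.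

What stands on the product side? The product `COC(=O)N1[C@@H](CC#N)CCN1C` is a single neutral molecule, built on a saturated five-membered ring that holds two neighbouring nitrogens.

Which bonds are new? Two bonds form: C5-C9 joins the methylene ends of the two molecules, and N4-C7 closes the ring.

What becomes of the drawn double bonds? C5-N1 drops to a single bond, and C9-C7 drops to a single bond.

What stands at the new ring atoms? N4 and N1 carry no formal charge in the product. C7 is a stereocentre, bonded to N4, C9, a hydrogen and the cyanomethyl group.

Each reaction energy is taken between the separate, relaxed molecules of the two sides; only the level of the energy changes: the geometries are those of B3LYP-D3(BJ)/def2-SVP; the energies are electronic, in the gas phase.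

From B3LYP/def2-SVP to B3LYP-D3(BJ)/def2-SVP this step's reaction energy goes from -46.8 kcal/mol to -55.2 kcal/mol, a shift of -8.4 kcal/mol.

Among the 238 steps counted for this class, the median shift is -8.8 kcal/mol, with eight of ten between -10.7 kcal/mol and -7.3 kcal/mol; among those counted, this step lies inside that span.

Given a further step of the class, take 8.8 kcal/mol off the value at B3LYP/def2-SVP, and the result estimates its reaction energy at B3LYP-D3(BJ)/def2-SVP, allowing 1.9 kcal/mol (how far the span above reaches from its median); what the margin covers is the shift's spread among the counted steps, not the error of either level.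

Applied to this step, the rule turns -46.8 kcal/mol into -55.6 kcal/mol (less 8.8 kcal/mol), against -55.2 kcal/mol at B3LYP-D3(BJ)/def2-SVP; 0.4 kcal/mol apart, inside the margin.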